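`C/C=[N:4]\[NH:5][CH2:2][CH:3]=O`

The ring to keep in view: at the saddle point, C2, C3, N4 and N5 are a ring of four reacting atoms. The step as drawn: `C/C=[N:4]\[NH:5][CH2:2][CH:3]=O>>[NH:5]=[CH2:2].C/C=[N:4]/[CH:3]=O`. The class of this step gathers steps that start from one molecule, drawn from a public data set and recomputed at one level, in each of which, as here, a carbon-nitrogen bond forms, a carbon-carbon bond breaks, a nitrogen-nitrogen bond breaks and a carbon-nitrogen single bond becomes a double bond. The class takes in which changing bonds share an atom and leaves out all else in a structure; in size the members go up to 9 non-hydrogen atoms.

The reactant, `C/C=[N:4]\[NH:5][CH2:2][CH:3]=O`, is one open chain. At its left end a methyl group stands on a carbon that is double-bonded to N4, and N4 carries N5 by a single bond. N5 bears one hydrogen and links onward to C2, a methylene carbon. C2 is joined to C3, the carbon of an aldehyde group, which bears one hydrogen and a double-bonded oxygen. The chain runs N4, N5, C2, C3, and its two end atoms, C3 and N4, share no bond in the reactant. Four bonds change in the one step: C2-C3 breaks, N5-N4 breaks, C3-N4 forms, and C2-N5 rises to a double bond. The chain comes apart into two molecules. One is `[CH2:2]=[NH:5]`, where N5 bears its hydrogen and a double bond to C2, and C2 bears two hydrogens. The other is `C/C=[N:4]/[CH:3]=O`, where the aldehyde group now stands on N4. The drawing places the methyl group and N5 on the same side of the carbon-nitrogen double bond in the reactant, and the methyl group and C3 on opposite sides in the product.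

Both barriers count from the minimum at the reactant end of the path, at B3LYP-D3(BJ)/def2-SVP, with geometries and harmonic frequencies of that level, as an ideal gas at 298.15 K and 1 atm; in this class one molecule passes through the saddle point. To the electronic barrier are added the changes in zero-point energy and thermal enthalpy and the entropy term, which is minus the temperature times the change in entropy. -1.6 kcal/mol: that is the correction of this step, whose barrier is 64.6 kcal/mol in electronic energy and 63.0 kcal/mol in free energy. Four in five of 55 counted steps of the class show a correction from -4.3 kcal/mol to -1.0 kcal/mol, median -2.7 kcal/mol; this step's correction lies inside that range. For a further step of the class: its electronic barrier less 2.7 kcal/mol, margin 1.7 kcal/mol: enough in at least four of five counted steps. What the median correction gives here, 61.9 kcal/mol, misses the computed 63.0 kcal/mol by 1.1 kcal/mol: inside the margin.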